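`C[S@@:9]([CH2:2][C:8](c1ccncc1)=[CH2:6])=[O:1]`

On S9 of the reactant sit a methyl group, the oxygen O1 and the methylene carbon C2; next to C2 stands C8, which carries a pyridine ring and the terminal methylene C6: `C[S@@:9]([CH2:2][C:8](c1ccncc1)=[CH2:6])=[O:1]>>C[S:9][O:1][CH2:6][C:8](c1ccncc1)=[CH2:2]`. The step drawn here, read from left to right, is a [2,3]-sigmatropic rearrangement of an allylic sulfoxide or selenoxide (the Mislow-Evans type).

The reactant is an allylic sulfoxide. C2, C8 and C6 make up the allyl unit, with S9 on the saturated end C2 and the carbon-carbon double bond between C8 and C6. S9 is drawn with a defined configuration, and its bond to O1 is drawn double. The pyridine ring is six-membered, with its nitrogen opposite the carbon bonded to C8. C8 bears no hydrogen, while C2 and C6 each bear two hydrogens and no other substituent. No formal charge is drawn on any atom.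

Five bonds change among S9, O1, C2, C8 and C6. C6-O1 forms. C2-S9 breaks. S9-O1 drops to a single bond. C8-C2 rises to a double bond, and C6-C8 drops to a single bond. At the saddle point the reacting atoms form a ring of five atoms. The methyl group stays on S9 and the pyridine ring stays on C8, and no bond inside either group changes.

The product is a sulfenate ester, `[CH2:2]=[C:8]([CH2:6][O:1][S:9]C)c1ccncc1`. What is new in it: O1 links S9 to C6, S9 bears the methyl group and O1 and nothing else, and the terminal methylene on C8 is now C2. No stereocentre is drawn in this molecule.

Both barriers are electronic energies in the gas phase, counted from the reactant at its lowest located minimum, on geometries from B3LYP-D3(BJ)/def2-SVP. This step's barrier reads 11.9 kcal/mol at B3LYP-D3(BJ)/def2-SVP and 24.3 kcal/mol at ωB97M-V/def2-TZVP, a move by +12.4 kcal/mol. The class's own record, 63 steps computed alike: a median move of +12.1 kcal/mol, eight of ten from +7.2 kcal/mol to +13.2 kcal/mol: this step lies inside that span. What to allow for on a next step of this class computed alike: 4.9 kcal/mol around the barrier at B3LYP-D3(BJ)/def2-SVP with the class's median added, as in eight of ten or more of these steps. On this step itself 11.9 kcal/mol with the median added gives 24.0 kcal/mol, 0.3 kcal/mol from the 24.3 kcal/mol at ωB97M-V/def2-TZVP: within that allowance; taken as it is, the barrier at B3LYP-D3(BJ)/def2-SVP misses that at ωB97M-V/def2-TZVP by 12.4 kcal/mol; this step is one of the 63 steps counted.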